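Start with the groups at the reacting atoms, straight from the drawing: `C1C[C:6](=[O+:4][O-:3])C1.FC(F)CC[SH:5]>>FC(F)CC[S:5][C:6]1([O:4][OH:3])CCC1`. As drawn, from left to right, this step is an addition of the S-H bond of a single thiol molecule across a carbonyl oxide, computed in the gas phase.

The left-hand molecule, `[O-:3][O+:4]=[C:6]1CCC1`, is built on a four-membered carbon ring. One ring carbon, C6, has two methylene neighbours in the ring and a double bond to O4. O4 bears the formal plus charge and is bonded to O3, which ends the unit with the formal minus charge. The thiol, `FC(F)CC[SH:5]`, carries H5 on S5. S5 is bonded to a methylene of a three-carbon chain, and a second methylene stands between that one and the end carbon, which bears two fluorines. The product side holds one molecule, `[OH:3][O:4][C:6]1([S:5]CCC(F)F)CCC1`, in which neither oxygen bears a formal charge. The new bonds are C6-S5 and O3-H5. S5-H5 is lost: H5 passes from S5 to O3. C6-O4 drops to a single bond. In the product C6 carries two heteroatoms, S5 and O4; O4 is bonded to O3, and O3 ends in H5. S5 stands between C6 and the chain.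

Each reaction energy is taken between the separate, relaxed molecules of the two sides; the comparison is of electronic energies in the gas phase; one set of geometries, optimised at B3LYP-D3(BJ)/def2-SVP, serves both levels. From M06-2X/def2-TZVP to ωB97M-V/def2-TZVP this step's reaction energy goes from -50.3 kcal/mol to -49.4 kcal/mol, a shift of +0.9 kcal/mol. In this class, with 92 steps counted, the same change of level shifts the reaction energy by +0.9 kcal/mol in the median, by +0.7 kcal/mol to +1.2 kcal/mol in eight of ten; this step is not among those counted; it lies inside that span. On a further step of the class, add 0.9 kcal/mol to its reaction energy at M06-2X/def2-TZVP to estimate the one at ωB97M-V/def2-TZVP; 0.3 kcal/mol is the margin, that span's farthest reach from its median; it is the shift's spread that the margin measures: how near either level comes to the true value is another matter. On this step -50.3 kcal/mol plus 0.9 kcal/mol gives -49.4 kcal/mol, which is the value computed at ωB97M-V/def2-TZVP to the tenth; without the median shift the two values lie 0.9 kcal/mol apart.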